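Start with what is on the page: `o1[cH:5][cH:6][cH:9][cH:1]1.NC(=O)[CH:2]=[CH2:4]>>NC(=O)[C@@H:2]1[C@H:1]2O[C@H:5]([CH:6]=[CH:9]2)[CH2:4]1`. Furan, `o1[cH:5][cH:6][cH:9][cH:1]1`, is a five-membered ring with one oxygen. That oxygen sits right next to C1 and C5, the two carbons that will react, and each of them carries one hydrogen. On the other side stands acrylamide, `NC(=O)[CH:2]=[CH2:4]`. Its carbamoyl group sits directly on C2, while C4 is a methylene end.

Reading the drawing across the arrow, C5-C4 forms and C1-C2 forms. C6-C9 rises to a double bond, while C5-C6, C9-C1 and C4-C2 each drop to a single bond. C1 and C5 stay joined through the oxygen, which ends up as a bridge over a six-membered carbon ring.

Those changes are common to both routes. What separates the routes is how the partners meet, and they go by the names endo and exo. On the endo path the carbamoyl group on the dienophile points towards the diene's two inner carbons, giving `NC(=O)[C@H]1C[C@H]2C=C[C@@H]1O2`. On the exo path it points away from them, giving `NC(=O)[C@H]1C[C@@H]2C=C[C@H]1O2`. On both paths the reacting atoms form a ring of six atoms at the transition state.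

The forecaster mistakenly reasoned that the endo arrangement would bring the amide close to the ring oxygen and would cost some repulsion, though it is the exo arrangement that puts the amide near that oxygen. On that mistaken premise, the forecaster thought that the exo arrangement would have fewer close contacts. The forecaster thought that the endo arrangement might also give a small attraction between the carbonyl carbon and the diene. The forecaster judged that this attraction and the supposed repulsion would both be small. The forecaster reasoned that the product side would favour exo and that some of this preference would leak into the barrier. The forecaster expected that the exo path would have the lower barrier and that the two barriers would lie close together.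

What follows is electronic energy at ωB97M-V/def2-TZVP on geometries from B3LYP-D3(BJ)/def2-SVP in the gas phase, with each barrier counted from the separated molecules, wherever nothing else is named. On the order of the two barriers: the blind forecast that the exo path would have the lower barrier does not hold: the barrier in electronic energy above the separated molecules at ωB97M-V/def2-TZVP//B3LYP-D3(BJ)/def2-SVP in the gas phase on the endo path, 18.3 kcal/mol, is lower than that on the exo path, 19.9 kcal/mol. The blind forecast of 0.7 kcal/mol for the gap by which the exo path would lie below the other, both barriers taken in electronic energy above the separated molecules at ωB97M-V/def2-TZVP//B3LYP-D3(BJ)/def2-SVP in the gas phase, came out 2.3 kcal/mol too large.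

Now to the saddle points themselves. The optimised endo structure shows lengths of 1.95 Å for C5-C4 and 2.31 Å for C1-C2 at the endo transition state. Its exo counterpart shows lengths of 1.98 Å for C5-C4 and 2.28 Å for C1-C2 at the exo transition state. With both structures on the table, the two paths can be weighed. The endo path is favoured over the exo path, of the paths computed, and the barrier in electronic energy above the separated molecules at ωB97M-V/def2-TZVP//B3LYP-D3(BJ)/def2-SVP in the gas phase of the endo path lies 1.6 kcal/mol below that of the exo path.

The next question needs a definition: by bond order is meant the Wiberg bond order in the IAO basis, at B3LYP-D3(BJ)/def2-SVP. How far has each new bond come at its saddle point? In the calculation, the two paths are about the same in the C5-C4 distance, the share of its change in bond order that C5-C4 has made and the share of its change in bond order that C1-C2 has made, all at the transition state. As for where each saddle point stands along its path, the transition state is central in both paths.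

Next come the two products drawn above, each measured against the separate partners. The reaction energy in electronic energy between the separate, relaxed molecules of the two sides at ωB97M-V/def2-TZVP//B3LYP-D3(BJ)/def2-SVP in the gas phase on the endo path, -13.6 kcal/mol, is higher than that on the exo path, -16.0 kcal/mol. The method used for the geometries gives barriers of its own as well. The barrier in electronic energy above the separated molecules at B3LYP-D3(BJ)/def2-SVP in the gas phase on the endo path, 15.0 kcal/mol, is lower than that on the exo path, 16.9 kcal/mol.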